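Let us begin with what is on the board: `Br[C:6]#[N+:2][O-:7]` and `C[C:5](c1ccccc1Cl)=[CH2:3]`. In the first molecule a bromine sits on C6, C6 is joined to N2, and N2 carries O7, with a positive formal charge on N2 and a negative one on O7. The two ends of this nitrile oxide are a carbon bearing a halogen and an oxygen bearing nothing at all. In the second molecule C3 is a methylene end, carrying only hydrogens. C5, across the double bond from it, carries a methyl group and a benzene ring, and that ring has a chlorine on the carbon next to the point of attachment.

Four atoms are in play, C6 and O7 on one side, C3 and C5 on the other, and we can pair them in two ways. One pairing brings C6 to the substituted carbon: `Br[C:6]#[N+:2][O-:7].C[C:5](c1ccccc1Cl)=[CH2:3]>>C[C@:5]1(c2ccccc2Cl)[C:6](Br)=[N:2][O:7][CH2:3]1`. Here C6-C5 forms and O7-C3 forms, and the product is `C[C@@:5]1(c2ccccc2Cl)[CH2:3][O:7][N:2]=[C:6]1Br`. We call this the substituted carbon at carbon path. The other pairing brings O7 to the substituted carbon: `Br[C:6]#[N+:2][O-:7].C[C:5](c1ccccc1Cl)=[CH2:3]>>C[C@@:5]1(c2ccccc2Cl)[O:7][N:2]=[C:6](Br)[CH2:3]1`. Here C6-C3 forms and O7-C5 forms, and the product is `C[C@:5]1(c2ccccc2Cl)[CH2:3][C:6](Br)=[N:2][O:7]1`. We call this the substituted carbon at oxygen path. Either way two bonds form, the triple bond between C6 and N2 drops to a double bond, and the alkene bond between C3 and C5 drops to a single bond. Either way the product is a ring of five atoms with the bromine still on C6. On the substituted carbon at carbon path, C5 ends up joined to four carbons. On the substituted carbon at oxygen path, it ends up joined to three carbons and O7.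

Let us hear a blind forecast before any number goes up. The forecaster reasoned that C5 would be an awkward target for C6 and its bromine. The forecaster thought that the small oxygen end would approach C5 more comfortably. The forecaster argued that the alkene would be electron-rich through its aryl and methyl groups. The forecaster pictured the occupied orbital of the alkene with its larger lobe on C3, and it pictured the empty orbital of the nitrile oxide with its larger lobe on C6. The forecaster inferred that C6-C3 would be the productive bond. The forecaster expected that the substituted carbon at oxygen path would have the lower barrier. The forecaster judged that the gap between the two barriers would be clear.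

The setting, unless another is named: electronic energy, ωB97M-V/def2-TZVP//B3LYP-D3(BJ)/def2-SVP, the gas phase, with a barrier measured from the separated molecules. On the ordering of the two paths, the blind forecast that the substituted carbon at oxygen path would have the lower barrier holds: the barrier in electronic energy above the separated molecules at ωB97M-V/def2-TZVP//B3LYP-D3(BJ)/def2-SVP in the gas phase on the substituted carbon at carbon path, 12.3 kcal/mol, is higher than that on the substituted carbon at oxygen path, 10.3 kcal/mol. The blind forecast of 4.0 kcal/mol for the gap by which the substituted carbon at oxygen path would lie below the other, both barriers taken in electronic energy above the separated molecules at ωB97M-V/def2-TZVP//B3LYP-D3(BJ)/def2-SVP in the gas phase, came out 2.0 kcal/mol too large, which counts as a hit.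

Now we walk each path to its transition state, where the reacting atoms form a ring of five atoms. How far have the new bonds come at that point? The bond orders are of Wiberg's kind, in the IAO basis, at B3LYP-D3(BJ)/def2-SVP. Take the substituted carbon at carbon path, whose optimised structure has C6-C5 at 2.29 Å and O7-C3 at 2.30 Å at the transition state of the substituted carbon at carbon path. C6-C5 stands at 26% of its change in bond order, and O7-C3 stands at 25% of its change in bond order. Now the substituted carbon at oxygen path, where the computed structure has C6-C3 at 2.26 Å and O7-C5 at 2.55 Å at the transition state of the substituted carbon at oxygen path. C6-C3 stands at 25% of its change in bond order, and O7-C5 stands at 15% of its change in bond order. Where do these two structures stand along their paths? The transition state is early in both paths.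

Let us set the two paths side by side. The substituted carbon at oxygen path is favoured over the substituted carbon at carbon path, of the paths computed, and the barrier in electronic energy above the separated molecules at ωB97M-V/def2-TZVP//B3LYP-D3(BJ)/def2-SVP in the gas phase of the substituted carbon at carbon path lies 2.0 kcal/mol above that of the substituted carbon at oxygen path.

What lies at the far end, once each ring has closed? There, the reaction energy in electronic energy between the separate, relaxed molecules of the two sides at ωB97M-V/def2-TZVP//B3LYP-D3(BJ)/def2-SVP in the gas phase on the substituted carbon at oxygen path, -59.6 kcal/mol, is lower than that on the substituted carbon at carbon path, -53.8 kcal/mol.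

One more pair of barriers comes from the functional that supplied the geometries: the barrier in electronic energy above the separated molecules at B3LYP-D3(BJ)/def2-SVP in the gas phase on the substituted carbon at oxygen path, 4.1 kcal/mol, is lower than that on the substituted carbon at carbon path, 6.5 kcal/mol.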